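At the reactant end of the path, before any bond has started to change, there is one molecule, the left side of `COC(=O)[C@H]1[C@H](S(C)(=O)=O)[C@H:2]2[CH:1]=[N:6][C@@H:8]1[N:3]=[N:7]2>>COC(=O)[C@H]1[C@H](S(C)(=O)=O)[CH:2]=[CH:1][N:6]=[CH:8]1.[N:7]#[N:3]`. The right side has two species: a ring and dinitrogen.

What is the reactant built from? Two bridgehead carbons, C2 and C8, each with one hydrogen, are joined by three bridges of two atoms each. One bridge is the pair N3 and N7, linked by a double bond, with N7 on C2 and N3 on C8. The second is the pair C1 and N6, also linked by a double bond, with C1 on C2 and N6 on C8. The third is a pair of saturated ring carbons, each with one hydrogen.

Which groups sit on or next to the reacting atoms? The saturated carbon joined to C2 bears a methylsulfonyl group, attached through sulfur. The saturated carbon joined to C8 bears a methyl ester group, attached through its carbonyl carbon. C1 bears one hydrogen, and N3, N6 and N7 bear none. Neither group stands on a labelled atom: each is one bond away from a bridgehead.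

As drawn, from left to right, this step is a retro-Diels-Alder loss of dinitrogen from the bicyclic adduct of an azine and an alkene.

Which bonds break? Two do, C2-N7 and N3-C8, the links that tie the nitrogen pair to the bridgeheads. No bond forms as drawn between atoms that were apart in the reactant.

What becomes of the nitrogen pair? N7 and N3 leave as a separate molecule of dinitrogen, and N7-N3 rises to a triple bond.

What becomes of the atoms left behind? C2-C1 rises to a double bond, N6-C1 drops to a single bond, and C8-N6 rises to a double bond. C2, C1, N6, C8 and the two saturated carbons make up a ring of six atoms in the product. Its two double bonds are linked through the single bond between C1 and N6.

What stays as it was? C2, C1 and C8 each keep their hydrogen. The methylsulfonyl group and the methyl ester group stay on their carbons, and the bond between those two carbons is drawn single on both sides.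

Counted from the minimum at the reactant end of the path, the energies are electronic, at B3LYP-D3(BJ)/def2-SVP in the gas phase; how far a bond has come is measured by the share made of its change in Wiberg bond order from end to end of the path. 6.9 kcal/mol is the barrier, -37.1 kcal/mol the reaction energy. The saddle point in numbers: C2-N7 1.86 Å (bond order 0.56) and N3-C8 1.78 Å (bond order 0.60).

The 376 steps of its class, computed alike, have a median of 39% for how far the two breaking bonds have come at the saddle point, and eight of ten lie between 36% and 42%; here it is 37% on the mean: this step lies at the lower edge of that span, within a point of its end. These steps split at their median reaction energy, -35.3 kcal/mol: the more downhill half has its saddle points at a median of 38%, the other half at 39%: within a point of each other: in this class the two halves do not part; this step is of the more downhill half. Three classes, computed alike and ordered by their median reaction energies, each with that median and, behind it, the median of how far the bonds have come at its saddle points: this step's class, 376 steps: -35.3 kcal/mol, 39%; a gas-phase four-centre addition of a single alcohol molecule across the carbonyl group of a ketene, 30 steps: -10.6 kcal/mol, 49%; a loss of dinitrogen from a diazirine to a carbene, 59 steps: +3.0 kcal/mol, 39%. On a next step of this step's class allow for 3 points to either side of the class's median: eight of ten or more of its steps lie within that. At the more reliable ωB97M-V/def2-TZVP the median reaction energy for the loss of dinitrogen from a diazirine to a carbene would be about -2 kcal/mol in place of +3.0 kcal/mol, so over half of the steps counted for it are downhill, not uphill.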